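`c1(ccc2ccccc2c1C(N(c1[c:6]cc(cc1Cl)[N+]([O-])=O)C[CH:9]=[CH2:2])=O)O`

Let us read the board first. The radical carbon C6 sits on the aryl ring, right next to the ring carbon that bears the amide nitrogen. That same nitrogen carries the allyl group, whose internal carbon is C9 and whose methylene end is C2. A chlorine sits on the other neighbour of the nitrogen-bearing ring carbon, a nitro group sits further round the ring, and the amide carbonyl carries a hydroxynaphthyl group. Here is the whole thing: `c1(ccc2ccccc2c1C(N(c1[c:6]cc(cc1Cl)[N+]([O-])=O)C[CH:9]=[CH2:2])=O)O>>c1c(Cl)c2N(C(c3c(O)ccc4c3cccc4)=O)C[C@H:9]([c:6]2cc1[N+]([O-])=O)[CH2:2]`. The drawing shows a five-membered ring closure by an aryl radical on an allyl group. Between the two drawings, C9-C6 forms and C2-C9 becomes single.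

What can we say from the structures alone? The forecaster reasoned that an aryl radical is very reactive and that the new sigma bond is much stronger than the lost pi bond. It reasoned that the step should have an early transition state. The forecaster thought the short tether would force an awkward approach angle, and it expected that cost to lift the barrier above that of an unconstrained aryl addition. The forecaster expected a long forming bond, but it reasoned that the tether should keep the structure compact.

Now the geometry. For the alkene bond we read C2-C9 at 1.32 Å at the path's reactant end. Across the forming bond, the computed structure has a C9-C6 length of 2.31 Å in the transition structure, with C2-C9 at 1.34 Å at the saddle point. The guess of 2.32 Å for C9-C6 turned out 0.01 Å too long. The closed ring carries a C9-C6 distance of 1.52 Å at the path's product end, with C2-C9 of length 1.48 Å at the product end of the path.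

How high is the climb? Gas-phase electronic energy is meant, measured from the minimum at the start of the path. OrbMol v2 (a neural network potential) provided both energies and geometries. The climb comes out as a 3.1 kcal/mol barrier. The blind guess of 5.5 kcal/mol for the barrier proved 2.4 kcal/mol too high. For the step as a whole, we have a -33.7 kcal/mol reaction energy between the two end minima. The path started from one initial conformer. The potential imitates ωB97M-V/def2-TZVPD.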